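The reactant is a fused cage of three small rings: a central four-membered carbon ring with an aziridine on one edge and a cyclopropane, carrying the only methylene group, on the opposite edge.

`[C@H]12[C@H]3[NH:3][C@H:6]3[C@H:8]1[CH2:4]2>>C1([C@H]2[N:3]=[CH:6]2)[CH:4]=[CH:8]1.[H][H]`

As drawn, it comes apart into a cyclopropene joined to a three-membered ring with a carbon-nitrogen double bond, plus a molecule of hydrogen. H4-H3 forms; C4-H4, C8-C6 and N3-H3 break. In the calculation the product end of the path is one complex in which the product molecules lie side by side.

Reactant end of the path, transition state, product end: in that order, the Wiberg orders (IAO basis, at B3LYP-D3(BJ)/def2-SVP) of the bonds that change: H4-H3 0.01, 0.51, 0.98; C4-H4 0.94, 0.33, 0.00; C8-C6 0.95, 0.27, 0.01; N3-H3 0.91, 0.35, 0.01; C4-C8 0.99, 1.54, 1.96; N3-C6 1.01, 1.61, 1.95.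

C8-C6 is an edge of the four-membered ring, running from the aziridine carbon to the cyclopropane carbon beside it, while H4-H3 is the bond of the departing hydrogen molecule. The computed orders show that of the bonds that form or break, C8-C6, which breaks, has come furthest at the transition state, 72% of its change in bond order, and H4-H3, which forms, least, 51%. The two hydrogens start out on opposite sides of the cage, one on the aziridine nitrogen and one on the methylene carbon of the cyclopropane. For the motion across the saddle point, N3-H3 and C4-H4 make up 38% and 38% of the stretching of the four forming and breaking bonds in the transition state's imaginary mode (1117i cm-1): the largest shares.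

In the same order, the named atoms' IAO charges, at B3LYP-D3(BJ)/def2-SVP, in e: H4 0.12, -0.02, -0.03; C4 -0.26, -0.14, -0.14; C8 -0.15, -0.23, -0.14; C6 -0.04, -0.04, 0.01; N3 -0.39, -0.25, -0.26; H3 0.23, 0.12, 0.02.

H4 is one of the two hydrogens of the methylene group, the one that leaves with the hydrogen from nitrogen. By the computed charges, on the way to the transition state H4 has become more negative by 0.14 e: the largest such shift among the named atoms. N3 is the ring nitrogen of the aziridine and C4 is the methylene carbon; each is the heavy atom that lets go of one hydrogen. The calculation finds that among the named atoms N3 and C4 have become more positive on the way to the transition state, by 0.14 e and 0.12 e, more than any other. With regard to where these atoms sit on the ring of six reacting atoms, H4-H3, the bond that has come least far, has H4 at one end; neither C8-C6 nor H4-H3 ends at N3; neither C8-C6 nor H4-H3 ends at C4.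

For pulling the hydrogen molecule out of the cage and opening the four-membered ring in the same step, the computed price is a barrier in electronic energy above the minimum at the reactant end of the path at ωB97M-V/def2-TZVP//B3LYP-D3(BJ)/def2-SVP in the gas phase that comes to 88.4 kcal/mol.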